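`CC(=O)/[CH:7]=[N+:3](/C)[O-:9].C[Se][CH:2]=[CH2:1]`

Two bonds have to be made in this cycloaddition, C7-C1 and O9-C2, and no bond of the drawn structures is broken outright. The three-atom partner is `CC(=O)/[CH:7]=[N+:3](/C)[O-:9]`, in which C7 is doubly bonded to N3, N3 bears the formal positive charge and a methyl group, O9 bears the formal negative charge, and an acetyl group is attached to C7. The two-atom partner is `C[Se][CH:2]=[CH2:1]`, a vinyl unit whose substituted carbon C2 carries the methylselanyl group and whose methylene end is C1. In the product `C[Se][C@H:2]1[O:9][N:3](C)[C@H:7](C(C)=O)[CH2:1]1` the unsubstituted carbon C1 is joined to C7 and the selenium-bearing carbon C2 is joined to O9, so a five-membered ring closes that contains C1, C2, O9, N3 and C7. Within that ring C7-N3 drops to a single bond and C1-C2 drops to a single bond. The N3-O9 link is drawn single on both sides of the equation and is left aside.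

The reacting atoms form a ring of five atoms at the saddle point, and the arrangement treated is the endo one, with the three-atom partner s-trans. What the drawn structures leave open can be put as questions. Does the ring close in a single event or through an intermediate? Where on the path does the transition state lie? How far has each of the two new bonds come at given points of the path, and how high is the energy there?

On the course of the path as a whole, the path runs in one stage. Two conventions are needed for what comes next. As to bonding, the bond orders are of Wiberg's kind, in the IAO basis. As to energies, unless something else is named, an energy here is an electronic energy at B3LYP-D3(BJ)/def2-SVP in the gas phase, and a barrier is counted from the complex of the two partners.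

The quantities to look at near the reactant end are the two separations across which the partners must join, C7 to C1 and O9 to C2. In the calculation, at 25% of the stretch of the path in which the bonds change the electronic energy at B3LYP-D3(BJ)/def2-SVP in the gas phase is 11.7 kcal/mol above the complex of the two partners, with C7-C1 at 2.40 Å (bond order 0.16), O9-C2 at 2.35 Å (0.15).

The next matter is the location of the saddle point, and here the transition state lies at 49% of the stretch of the path in which the bonds change. In terms of bonding, judged by how far the bond changes have come, the transition state is central. The calculation gives for the climb a barrier of 16.5 kcal/mol in electronic energy above the complex of the two partners at B3LYP-D3(BJ)/def2-SVP in the gas phase. A single-point treatment on the same geometries yields a barrier of 18.6 kcal/mol in electronic energy above the complex of the two partners at ωB97M-V/def2-TZVP//B3LYP-D3(BJ)/def2-SVP in the gas phase.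

How do the two new bonds progress in relation to the whole stretch? For the carbon-carbon bond, C7-C1 reaches half of its change at 52% of the stretch of the path in which the bonds change. For the carbon-oxygen bond, O9-C2 reaches half of its change at 59% of that stretch.

What remains is the product end of the path, where the same two contacts are to be inspected as ring bonds, along with the energy of the closed ring. There, at 98% of the stretch of the path in which the bonds change the electronic energy at B3LYP-D3(BJ)/def2-SVP in the gas phase is 12.6 kcal/mol below the complex of the two partners, with C7-C1 at 1.59 Å (bond order 0.93), O9-C2 at 1.56 Å (0.88).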